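Let us look at the ring as drawn, `CO[C:6]1=[C:1](Cl)[C:4](=[O:3])[C:9](=[O:8])[N:2]1C`. It is a five-membered ring. N2 carries a methyl group, and C6 next to it carries a methoxy group. C1 carries a chlorine. C4 and C9 are neighbouring carbonyl carbons, with O3 on C4 and O8 on C9, and C9 is also joined to N2.

The step we want to think through is `CO[C:6]1=[C:1](Cl)[C:4](=[O:3])[C:9](=[O:8])[N:2]1C>>CO/[C:6]([C:1](Cl)=[C:4]=[O:3])=[N:2]\C.[C-:9]#[O+:8]`. The step drawn here, read from left to right, is a loss of carbon monoxide from a pyrrole-2,3-dione to an imidoylketene. As drawn, N2-C9 and C9-C4 break, and C9 leaves with O8 as `[C-]#[O+]`. What stays behind is the open chain `C/[N:2]=[C:6](\OC)[C:1](Cl)=[C:4]=[O:3]`, with C1 and C4 in the ketene and N2 and C6 in the imine. On the board, C4-C1 rises to a double bond, N2-C6 rises to a double bond, C9-O8 rises to a triple bond, and C1-C6 drops to a single bond.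

What should we anticipate from these structures alone? The forecaster thought of C9-C4 as the weak link between two carbonyl carbons. The push from the C1-C6 double bond should help that bond open toward the ketene carbon C4. N2-C9 should resist as an amide bond until C9 had lost its other anchor. The forecaster concluded that C9-C4 would change before N2-C9. That lag should give a path in two stages. The transition state should sit midway between the two ends. The forecaster also reasoned that cutting two bonds to one carbonyl carbon would have to be paid for in the barrier.

Let us now walk the path from the ring toward the open chain. What follows is electronic energy at B3LYP-D3(BJ)/def2-SVP in the gas phase, with each barrier counted from the minimum at the reactant end of the path, wherever nothing else is named. The bond orders are of Wiberg's kind, in the IAO basis and the charges are IAO charges. We start with C9 and its two ring bonds: once 3% of the stretch of the path in which the bonds change lies behind, the electronic energy at B3LYP-D3(BJ)/def2-SVP in the gas phase has come to 13.3 kcal/mol above the minimum at the reactant end of the path; N2-C9 measures 1.43 Å (bond order 1.05), C9-C4 measures 1.68 Å (0.79).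

Where does the transition state lie? The transition state is reached at 61% of the stretch of the path in which the bonds change. Staying with N2-C9 and C9-C4, once 61% of the stretch of the path in which the bonds change lies behind, the electronic energy at B3LYP-D3(BJ)/def2-SVP in the gas phase has come to 50.3 kcal/mol above the minimum at the reactant end of the path; N2-C9 measures 2.19 Å (bond order 0.25), C9-C4 measures 2.26 Å (0.23).

Early, central or late, then? The blind forecast that the transition state would be central does not hold: early or late is judged here by the bond orders: on average the two breaking bonds have come 76% of their way at the transition state (early under 40%, late over 60%), which makes it late; the place on the way, in per cent of the stretch, is a second measure.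

Do N2-C9 and C9-C4 change together or one after the other? The blind forecast that C9-C4 would change before N2-C9 along the path stays open: the calculation does not settle it.

And the shape of the path as a whole? The forecast that the path would run in two stages does not hold: the path has a single stage.

How high is the climb? In the calculation we get a barrier that comes to 47.2 kcal/mol in electronic energy above the minimum at the reactant end of the path at ωB97M-V/def2-TZVP//B3LYP-D3(BJ)/def2-SVP in the gas phase. Beside it stands a barrier that comes to 50.3 kcal/mol in electronic energy above the minimum at the reactant end of the path at B3LYP-D3(BJ)/def2-SVP in the gas phase. The blind forecast of 33.0 kcal/mol for the barrier in electronic energy above the minimum at the reactant end of the path at B3LYP-D3(BJ)/def2-SVP in the gas phase proved 17.3 kcal/mol too low.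

From the point at 61% of the stretch of the path in which the bonds change, the energy has 7.6 kcal/mol yet to fall to the minimum at the product end of the path. The calculation gives a 42.7 kcal/mol reaction energy in electronic energy between the minima at the two ends of the path at B3LYP-D3(BJ)/def2-SVP in the gas phase. On the same geometries the more reliable ωB97M-V/def2-TZVP gives this step a reaction energy of +34.2 kcal/mol.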